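`C[C@H](C1CCC1)[c:2]1[n:4][s:1][c:5](=O)[o:3]1`

C2 carries the side chain: the carbon next to it is a stereocentre as drawn, and it bears a methyl group, a hydrogen and a cyclobutyl ring. The reaction reads `C[C@H](C1CCC1)[c:2]1[n:4][s:1][c:5](=O)[o:3]1>>C[C@H](C1CCC1)[C:2]#[N+:4][S-:1].O=[C:5]=[O:3]`. The step drawn here, read from left to right, is a loss of carbon dioxide from a 1,3,4-oxathiazol-2-one to a nitrile sulfide. The starting material has a ring of five atoms: two carbons, one nitrogen, one oxygen and one sulfur. C2 sits in that ring between N4 and O3. C5 sits between O3 and S1 and carries a carbonyl oxygen outside the ring. S1 is also bonded to N4. On the product side stand two separate molecules. One is the nitrile sulfide, an open chain in which C2, still with its side chain, is bonded to N4, and N4 is bonded to S1. C2 and N4 are drawn with a triple bond; N4 carries a formal positive charge and S1 a formal negative charge. The other molecule is carbon dioxide, made of C5, O3 and the carbonyl oxygen, with C5-O3 drawn as a double bond. Two bonds break, C2-O3 and S1-C5, and the ring opens at both places. No bond appears between atoms that were apart in the starting material. One set of geometries, optimised at B3LYP-D3(BJ)/def2-SVP, serves both levels; reaction energies are differences between the separate, relaxed molecules of the two sides; the energies are electronic, in the gas phase. This step's reaction energy reads 15.6 kcal/mol at B3LYP-D3(BJ)/def2-SVP and 13.2 kcal/mol at B3LYP-D3(BJ)/def2-TZVP; the shift is -2.4 kcal/mol. Over 261 counted steps of this class, shifts run from -3.2 kcal/mol to -2.2 kcal/mol in eight cases of ten, with a median of -2.9 kcal/mol; this step, one of those counted, lies inside that span. As to a further step of the class, the class's rule gives that step's reaction energy at B3LYP-D3(BJ)/def2-TZVP as the one at B3LYP-D3(BJ)/def2-SVP less 2.9 kcal/mol, with a margin of 0.7 kcal/mol (how far that span reaches from its median); such a margin covers the move from one level to the other and says nothing of the error left at the second. On this step: 15.6 kcal/mol less 2.9 kcal/mol gives 12.7 kcal/mol; at B3LYP-D3(BJ)/def2-TZVP the calculation gives 13.2 kcal/mol, 0.5 kcal/mol away, inside the margin.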